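`Cl[c:3]1o[cH:2][cH:8][cH:1]1.CNC(=O)[CH:5]=[CH2:7]`

Two bonds have to be made here. C3-C5 forms. C2-C7 forms. No bond is broken outright. I check that against the structures: `Cl[c:3]1o[cH:2][cH:8][cH:1]1` is a five-membered ring with oxygen between C3 and C2, and chlorine on C3. The other molecule is `CNC(=O)[CH:5]=[CH2:7]`, with the amide group on C5 and a methylene end at C7.

Now the double bonds. C3-C1 drops to a single bond. C8-C2 drops to a single bond. C5-C7 drops to a single bond. C1-C8 rises to a double bond. I end at `CNC(=O)[C@@H:5]1[C@@:3]2(Cl)O[C@H:2]([CH:8]=[CH:1]2)[CH2:7]1`, a bicycle with the oxygen as a bridge between C3 and C2. Good, the count of atoms closes.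

At the saddle point the reacting atoms C3, C1, C8, C2, C7 and C5 form a ring of six. The shape is endo, and the amide carbonyl group is s-cis to the reacting C5-C7 double bond.

Next I need energies, and I fix the convention before any of them: barriers are counted from the separated molecules; unless something else is named they are given in electronic energy, in the gas phase, at B3LYP-D3(BJ)/def2-SVP. The saddle point and the minima on both sides were optimised there. Every other level is a single point on those structures.

What is open? How much does the barrier change when I go to another level? Which way? And what does the dispersion term do?

I take the dispersion term by itself: at B3LYP-D3(BJ)/def2-SVP, in electronic energy, the D3(BJ) dispersion term lowers the barrier, counted from the separated molecules, by 9.9 kcal/mol.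

Then the shifts, level by level. For the other small basis set, in electronic energy in the gas phase, the change from B3LYP-D3(BJ)/def2-SVP to B3LYP/6-31G(d)//B3LYP-D3(BJ)/def2-SVP raises the barrier, counted from the separated molecules, by 9.5 kcal/mol (this shift includes the effect of dropping the dispersion correction). On to the next name: in electronic energy in the gas phase, the change from B3LYP-D3(BJ)/def2-SVP to ωB97X-D/def2-TZVP//B3LYP-D3(BJ)/def2-SVP raises the barrier, counted from the separated molecules, by 6.8 kcal/mol. One is left: in electronic energy in the gas phase, the change from B3LYP-D3(BJ)/def2-SVP to ωB97M-V/def2-TZVP//B3LYP-D3(BJ)/def2-SVP raises the barrier, counted from the separated molecules, by 4.1 kcal/mol.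

How high is the barrier itself at each level? I set all the computed values side by side: keeping the structures of the saddle point and of the minima on both sides as B3LYP-D3(BJ)/def2-SVP gave them, the barrier in electronic energy above the separated molecules in the gas phase is 12.2 kcal/mol at B3LYP-D3(BJ)/def2-SVP, 21.7 kcal/mol at B3LYP/6-31G(d), 22.1 kcal/mol at B3LYP/def2-SVP, 16.3 kcal/mol at ωB97M-V/def2-TZVP and 19.0 kcal/mol at ωB97X-D/def2-TZVP.

What about the energy of the whole step? I start at the geometry's own level, where I find a reaction energy of -15.8 kcal/mol in electronic energy between the separate, relaxed molecules of the two sides at B3LYP-D3(BJ)/def2-SVP in the gas phase. Stripping the dispersion term leaves a reaction energy of -6.2 kcal/mol in electronic energy between the separate, relaxed molecules of the two sides at B3LYP/def2-SVP//B3LYP-D3(BJ)/def2-SVP in the gas phase. With the other small basis set comes a reaction energy of -7.8 kcal/mol in electronic energy between the separate, relaxed molecules of the two sides at B3LYP/6-31G(d)//B3LYP-D3(BJ)/def2-SVP in the gas phase. The next single points yield a reaction energy of -15.8 kcal/mol in electronic energy between the separate, relaxed molecules of the two sides at ωB97X-D/def2-TZVP//B3LYP-D3(BJ)/def2-SVP in the gas phase. The final set of single points has a reaction energy of -19.3 kcal/mol in electronic energy between the separate, relaxed molecules of the two sides at ωB97M-V/def2-TZVP//B3LYP-D3(BJ)/def2-SVP in the gas phase.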